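Exam question: trace the step `C[C:4](=O)[C@:1]1(C)[CH:5]=[CH:7][C:2](c2ncco2)=[CH:3]1>>C[C:4](=O)[C@@H:3]1[C:1](C)=[CH:5][CH:7]=[C:2]1c1ncco1` along its path from the reactant end to the product end, naming the bonds that change and stating the height of the barrier.

The bond to be made is C4-C3 and the bond to be broken is C4-C1. C4 is the carbonyl carbon of the acyl group: it carries a doubly bonded oxygen and a methyl group, and in the reactant its remaining bond runs to C1. C1 is a ring carbon with four bonds to carbon, namely to C4, to its own methyl group, to C5 and to C3, and it bears no hydrogen. C3 is bonded to C1 and C2 and carries one hydrogen. C1 and C3 are direct neighbours in the five-membered ring, so the acyl group moves from one ring atom to the next one. In the product C3 carries the acyl group and its hydrogen, while C1 carries its methyl group. C5 and C7 each bear one hydrogen on both sides of the arrow, and C2 carries the oxazole ring on both sides. The drawn double bonds of the ring shift as well: C7-C5 drops to a single bond, C3-C2 drops to a single bond, C1-C5 rises to a double bond and C2-C7 rises to a double bond.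

As drawn, from left to right, this step is a [1,5]-sigmatropic shift of an acyl group around a cyclopentadiene ring.

Here the level is B3LYP-D3(BJ)/def2-SVP in the gas phase, energies are told in electronic energy and a barrier is measured from the minimum at the reactant end of the path, save where something else is named. The bond orders are of Wiberg's kind, in the IAO basis and the charges are IAO charges.

Where does the transition state lie? In the calculation, the transition state is reached at 56% of the stretch of the path in which the bonds change. How far have the two bonds come at that point, and is the transition state early or late? Early or late is judged here by the bond orders: on average the two forming and breaking bonds have come 48% of their way at the transition state (early under 40%, late over 60%), which makes it central; the place on the way, in per cent of the stretch, is a second measure. Along the path the bonds change in one stage.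

What do C4-C3 and C4-C1 look like at the transition state? Once 56% of the stretch of the path in which the bonds change lies behind, the electronic energy at B3LYP-D3(BJ)/def2-SVP in the gas phase has come to 17.8 kcal/mol above the minimum at the reactant end of the path; C4-C3 measures 1.93 Å (bond order 0.40), C4-C1 measures 1.93 Å (0.42).

How high is the barrier? The climb comes out as a 17.8 kcal/mol barrier at B3LYP-D3(BJ)/def2-SVP in the gas phase, in electronic energy, above the minimum at the reactant end of the path, and beside it stands a 20.8 kcal/mol barrier at ωB97M-V/def2-TZVP//B3LYP-D3(BJ)/def2-SVP in the gas phase, in electronic energy, above the minimum at the reactant end of the path.

What do C4-C3 and C4-C1 look like towards the close of that stretch? Once 98% of the stretch of the path in which the bonds change lies behind, the electronic energy at B3LYP-D3(BJ)/def2-SVP in the gas phase has come to 1.8 kcal/mol above the minimum at the reactant end of the path; C4-C3 measures 1.58 Å (bond order 0.87), C4-C1 measures 2.28 Å (0.07). From the point at 98% of that stretch the energy has 7.1 kcal/mol yet to fall to the minimum at the product end of the path. The step has a reaction energy of -5.3 kcal/mol at B3LYP-D3(BJ)/def2-SVP in the gas phase, in electronic energy, between the minima at the two ends of the path.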